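`C=[CH:1][C:9]1(N(C)N)[C:6](=O)[CH2:5]1`

The reactant is a cyclopropanone in which one ring carbon, C9, carries two substituents: a vinyl group, attached through its inner carbon C1, and a hydrazine unit, attached through a nitrogen that also bears a methyl group and an amino group. Next to C9 in the ring stand the carbonyl carbon C6 and the methylene carbon C5, and the three ring atoms are joined to one another by single bonds. The reaction as drawn is `C=[CH:1][C:9]1(N(C)N)[C:6](=O)[CH2:5]1>>C=[CH:1][C:6](=O)[C:9](N(C)N)=[CH2:5]`. The steps of its class are taken from two public data sets and computed anew: those in which the same pattern of bonds between the same elements forms, breaks and changes in order. Two bonds break and one forms in this step, and reactant and product are isomers. The vinyl group leaves C9 and is found on C6: C9-C1 breaks and the new bond C6-C1 forms. C1 keeps its double bond to the terminal carbon of the vinyl group, which carries no label. C6-C5 also breaks, and this opens the three-membered ring. C6 keeps its oxygen and stays attached to C9. C9-C5 rises to a double bond. No hydrogen changes its carbon, and C5 is a methylene carbon on both sides of the arrow. The hydrazine unit stays on C9, and neither of its nitrogens is among the reacting atoms. The product is an open-chain ketone: its carbonyl carbon C6 now bears the vinyl group, and C9 now bears a methylene end through a double bond. At the saddle point the reacting atoms form a ring of four atoms. Both barriers are electronic energies in the gas phase, counted from the minimum at the reactant end of the path, on geometries from B3LYP-D3(BJ)/def2-SVP. Between M06-2X/def2-TZVP and ωB97M-V/def2-TZVP this step's barrier moves by +0.7 kcal/mol: from 61.3 kcal/mol to 62.0 kcal/mol. Among the 413 steps of its class computed alike the median move is +0.6 kcal/mol; between -0.9 kcal/mol and +1.7 kcal/mol lie eight of ten: this step lies inside that span. The barrier at M06-2X/def2-TZVP with the class's median added came within 1.5 kcal/mol of the barrier at ωB97M-V/def2-TZVP in eight of ten or more of these steps: allow for as much on a next step of the class. On this step itself 61.3 kcal/mol with the median added gives 61.9 kcal/mol, 0.1 kcal/mol from the 62.0 kcal/mol at ωB97M-V/def2-TZVP: within that allowance; without the median added the miss is 0.7 kcal/mol; this step is one of the 413 steps counted.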